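`CC[C:6](=[O:7])[CH:5]=[C:4]=[O:3].CO[C:2]#[CH:10]`

Two bonds have to be made, O7-C2 and C4-C10, and no bond has to be broken outright, in the labelled reaction `CC[C:6](=[O:7])[CH:5]=[C:4]=[O:3].CO[C:2]#[CH:10]>>CC[c:6]1[o:7][c:2](OC)[cH:10][c:4](=[O:3])[cH:5]1`. The step drawn here, read from left to right, is a [4+2] cycloaddition of an alpha-oxoketene with an alkyne to a 4H-pyran-4-one.

The ketene `CC[C:6](=[O:7])[CH:5]=[C:4]=[O:3]` carries its reacting atoms in one open chain. O3 is double-bonded to C4, C4 is double-bonded to C5, C5 bears a single hydrogen and is joined by a single bond to C6, and C6 is the carbon of a ketone, double-bonded to O7 and bearing an ethyl group. The alkyne `[CH:10]#[C:2]OC` supplies two atoms. C2 bears a methoxy group through its oxygen, C10 bears a hydrogen, and a triple bond joins the two carbons. Neither the ethyl group nor the methoxy group has a bond that changes as drawn.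

The two ends of the chain O7, C6, C5, C4 are the atoms that take up the alkyne. The oxygen end, O7, is joined to C2, the alkyne carbon bearing the methoxy group, as O7-C2 forms. The carbon end, C4, is joined to C10, the alkyne carbon bearing the hydrogen, as C4-C10 forms. Within the chain, O7-C6 drops to a single bond, C6-C5 rises to a double bond and C5-C4 drops to a single bond. C2-C10 drops from a triple to a double bond. C4-O3 is drawn as a double bond on both sides of the arrow. The product `CC[c:6]1[cH:5][c:4](=[O:3])[cH:10][c:2](OC)[o:7]1` has a new six-membered ring of O7, C2, C10, C4, C5 and C6, with O7 now a ring oxygen between two carbons and O3 standing outside the ring on C4.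

B3LYP-D3(BJ)/def2-SVP for energies, geometries and harmonic frequencies alike, ideal gases at 298.15 K and 1 atm each; in this class two molecules meet at the saddle point, and barriers count from the separated molecules. A Gibbs free energy of activation adds to the electronic barrier the changes in zero-point energy, thermal enthalpy and, times minus the temperature, entropy. This reaction's barrier: 4.0 kcal/mol in electronic energy, 16.8 kcal/mol in free energy; the correction is +12.8 kcal/mol. By itself the entropy term is +12.1 kcal/mol: two molecules that moved freely are one unit at the saddle point, and that motion is now vibration. 239 reactions counted for the class: a median correction of +12.7 kcal/mol, four in five between +11.4 kcal/mol and +13.9 kcal/mol; here it lies inside that range. Among these reactions a correction of +12.7 kcal/mol brought the electronic barrier to the one in free energy, within a margin of 1.3 kcal/mol, in at least four cases in five. For this reaction the sum is 16.7 kcal/mol, the computed barrier 16.8 kcal/mol: a gap of 0.1 kcal/mol, inside the margin. B3LYP-D3(BJ)/def2-SVP puts this step's electronic barrier too low: on the same geometries ωB97M-V/def2-TZVP gives 11.3 kcal/mol.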